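Two molecules start every path here: `CC(C)(C)[N+:8](=[CH2:7])[O-:3]`, with its oxygen O3, its nitrogen N8 and its methylene carbon C7, and `N#CC[CH:9]=[CH2:5]`, whose double bond joins the terminal carbon C5 to C9, the carbon that bears the cyanomethyl group. Four paths lead away from this one pair. The two ends of the first molecule, C7 and O3, must each find a carbon of the double bond, and there are two ways to match them.

In the first way the substituted carbon goes to oxygen: `CC(C)(C)[N+:8](=[CH2:7])[O-:3].N#CC[CH:9]=[CH2:5]>>CC(C)(C)[N:8]1[CH2:7][CH2:5][C@H:9](CC#N)[O:3]1`. Here C7-C5 forms and O3-C9 forms, and the drawn product has a five-membered ring of N8, C7, C5, C9 and O3, with the cyanomethyl group on the ring carbon next to oxygen. In the second way the substituted carbon goes to carbon: `CC(C)(C)[N+:8](=[CH2:7])[O-:3].N#CC[CH:9]=[CH2:5]>>CC(C)(C)[N:8]1[CH2:7][C@H:9](CC#N)[CH2:5][O:3]1`. Here C7-C9 forms and O3-C5 forms. The ring size stays the same, and the cyanomethyl group now stands on the ring carbon between the two ring methylenes. In both ways C5-C9 drops to a single bond and C7-N8 drops to a single bond.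

Each way comes under two names, endo and exo, with the cyanomethyl group as the reference. The four members are thus endo substituted carbon at oxygen, exo substituted carbon at oxygen, exo substituted carbon at carbon and endo substituted carbon at carbon. The oxygen pair ends in `CC(C)(C)[N:8]1[CH2:7][CH2:5][C@H:9](CC#N)[O:3]1` and `CC(C)(C)[N:8]1[CH2:7][CH2:5][C@@H:9](CC#N)[O:3]1`, which are mirror images; the carbon pair ends in the one structure `CC(C)(C)N1C[C@H](CC#N)CO1`. The hand drawn is arbitrary, as each of the four paths gives both enantiomers of its product. At all four transition states the reacting atoms form a ring of five atoms. Two questions stay open. How far have the new bonds come at each transition state? And how high is each barrier?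

Take the endo substituted carbon at oxygen path. In what comes next, by bond order is meant the Wiberg bond order in the IAO basis, at B3LYP-D3(BJ)/def2-SVP. At its saddle point, C7-C5 has covered 46% of the way to its product bond order at the transition state of the endo substituted carbon at oxygen path, and O3-C9 has covered 38% of the way to its product bond order. For the heights, one convention serves throughout: here the level is ωB97M-V/def2-TZVP//B3LYP-D3(BJ)/def2-SVP in the gas phase, energies are told in electronic energy and a barrier is measured from the separated molecules, save where something else is named. The calculation gives this path a 13.9 kcal/mol barrier in electronic energy above the separated molecules at ωB97M-V/def2-TZVP//B3LYP-D3(BJ)/def2-SVP in the gas phase on the endo substituted carbon at oxygen path.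

The exo substituted carbon at oxygen path makes the same two bonds. At its saddle point, C7-C5 has covered 45% of the way to its product bond order at the transition state of the exo substituted carbon at oxygen path, and O3-C9 has covered 37% of the way to its product bond order. This path has an 8.5 kcal/mol barrier in electronic energy above the separated molecules at ωB97M-V/def2-TZVP//B3LYP-D3(BJ)/def2-SVP in the gas phase on the exo substituted carbon at oxygen path.

Now the carbon pair, beginning with the exo member. At its saddle point, C7-C9 has covered 43% of the way to its product bond order at the transition state of the exo substituted carbon at carbon path, and O3-C5 has covered 41% of the way to its product bond order. This path shows a 12.8 kcal/mol barrier in electronic energy above the separated molecules at ωB97M-V/def2-TZVP//B3LYP-D3(BJ)/def2-SVP in the gas phase on the exo substituted carbon at carbon path.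

The endo substituted carbon at carbon path makes C7-C9 and O3-C5 as well. At its saddle point, C7-C9 has covered 44% of the way to its product bond order at the transition state of the endo substituted carbon at carbon path, and O3-C5 has covered 42% of the way to its product bond order. This path comes to a 13.3 kcal/mol barrier in electronic energy above the separated molecules at ωB97M-V/def2-TZVP//B3LYP-D3(BJ)/def2-SVP in the gas phase on the endo substituted carbon at carbon path.

All four barriers now stand from the common zero, and the two exo members can be set side by side. The exo substituted carbon at oxygen path is favoured over the exo substituted carbon at carbon path, of the paths computed. In numbers, going from the exo substituted carbon at oxygen path to the exo substituted carbon at carbon path raises the barrier in electronic energy above the separated molecules at ωB97M-V/def2-TZVP//B3LYP-D3(BJ)/def2-SVP in the gas phase by 4.3 kcal/mol, from 8.5 kcal/mol to 12.8 kcal/mol. Across the four members, the lowest barrier in electronic energy above the separated molecules at ωB97M-V/def2-TZVP//B3LYP-D3(BJ)/def2-SVP in the gas phase in the series is 8.5 kcal/mol, on the exo substituted carbon at oxygen path, and the calculation finds a range of 5.4 kcal/mol between the lowest and the highest value of the barrier in electronic energy above the separated molecules at ωB97M-V/def2-TZVP//B3LYP-D3(BJ)/def2-SVP in the gas phase in the series. For the two endo members, the barrier in electronic energy above the separated molecules at ωB97M-V/def2-TZVP//B3LYP-D3(BJ)/def2-SVP in the gas phase on the endo substituted carbon at oxygen path, 13.9 kcal/mol, and that on the endo substituted carbon at carbon path, 13.3 kcal/mol, are about the same.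

Where do the four paths end in energy? In rising order of the reaction energy in electronic energy between the separate, relaxed molecules of the two sides at ωB97M-V/def2-TZVP//B3LYP-D3(BJ)/def2-SVP in the gas phase: the endo substituted carbon at oxygen path, -35.6 kcal/mol, and the exo substituted carbon at oxygen path, -35.6 kcal/mol, and the endo substituted carbon at carbon path, -34.7 kcal/mol, and the exo substituted carbon at carbon path, -34.7 kcal/mol, about the same.

What of the transition states themselves? As for their place along the path, the transition state is central in all four paths. Do the two forming bonds keep pace with each other? Taking each path's synchronicity, in rising order of the synchronicity at the transition state: the endo substituted carbon at oxygen path, 0.90, and the exo substituted carbon at oxygen path, 0.90, about the same; the endo substituted carbon at carbon path, 0.97, and the exo substituted carbon at carbon path, 0.97, about the same. Does either new bond stand out on the exo substituted carbon at carbon path? C7-C9 and O3-C5 are about equally far along at the transition state of the exo substituted carbon at carbon path.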